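Which bonds change in this step, and how far apart do its two computed barriers lie? In `C[CH:6](O)[CH:5](O)[CH:8](N)[O:9]O>>C[CH:6](O)[CH:8](N)[CH:5](O)[O:9]O` a hydroxyl group stands on C5, a hydroxyl group and a methyl group stand on C6, and an amino group and a hydroperoxy group stand on C8, the latter bound through O9. This step is classed by the bonds that change in it: a carbon-carbon bond forms, a carbon-oxygen bond forms, a carbon-carbon bond breaks and a carbon-oxygen bond breaks; the other members are steps that start from one molecule, taken from two public data sets and computed anew, that share this pattern. The class takes in which changing bonds share an atom and leaves out all else in a structure; in size the members go up to 10 non-hydrogen atoms. The reactant is an open chain of four carbon atoms: the methyl carbon, C6, C5 and C8. Each of C5, C6 and C8 bears one hydrogen, and C5 lies between C6 and C8. O9 is bonded to C8 and to the terminal oxygen of the hydroperoxy group. C8-C6 forms, joining the carbon with the amino group to the carbon with the methyl group, and C5-C6 breaks. In the same step C5-O9 forms and C8-O9 breaks. At the saddle point C5, C6, C8 and O9 form a ring of four atoms. The product is an open chain with C8 between C6 and C5: C5 bears its hydroxyl group and the hydroperoxy group on one carbon, and C8 bears the amino group and the new bond to C6. Both barriers are electronic energies in the gas phase, counted from the minimum at the reactant end of the path, on geometries from B3LYP-D3(BJ)/def2-SVP. Between M06-2X/def2-TZVP and ωB97M-V/def2-TZVP this step's barrier moves by -0.4 kcal/mol: from 82.7 kcal/mol to 82.3 kcal/mol. Eight of ten of the 95 steps of its class computed alike show a move between -2.8 kcal/mol and -0.1 kcal/mol, with a median of -1.0 kcal/mol: this step lies inside that span. The class's median move, -1.0 kcal/mol, is smaller than the allowance, so it is the allowance that counts; take the barrier at M06-2X/def2-TZVP of a next step computed alike and add the median of its class; the barrier at ωB97M-V/def2-TZVP should lie within 1.8 kcal/mol of that: it held in eight of ten or more of these steps. Taken as it is, this step's barrier at M06-2X/def2-TZVP misses the one at ωB97M-V/def2-TZVP by 0.4 kcal/mol; with the median added it reads 81.7 kcal/mol and misses by 0.6 kcal/mol: within the allowance; here the barrier at M06-2X/def2-TZVP taken as it is lies nearer than the sum. The 95 steps counted include this step.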